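`COC(=O)C[C:8](C)(C)[C:4](=O)[N:5]=[N+:1]=[N-:3]`

An acyl azide group sits on a quaternary carbon, C8, and you can read that straight off the drawing: `COC(=O)C[C:8](C)(C)[C:4](=O)[N:5]=[N+:1]=[N-:3]>>COC(=O)C[C:8](C)(C)[N:5]=[C:4]=O.[N:1]#[N:3]`. The step drawn here, read from left to right, is a Curtius rearrangement.

What do you have on the left? One molecule, `COC(=O)C[C:8](C)(C)[C:4](=O)[N:5]=[N+:1]=[N-:3]`, with a methyl ester at one end of its chain and the acyl azide at the other. What does C8 carry? Two methyl groups, a methylene bearing the ester, and C4, the carbonyl carbon of the azide group. C8 has no hydrogen on it. And C4? It holds its oxygen by a double bond and is joined to N5 by a single bond. N5 opens a chain of three nitrogens, N5, N1 and N3, with a formal plus charge on N1 and a formal minus charge on N3.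

What stands on the right? Two molecules: the isocyanate `COC(=O)CC(C)(C)N=C=O` and dinitrogen, `N#N`. Neither of them carries a formal charge.

Which bond is new? C8-N5 forms, and C8 now has a nitrogen as its fourth neighbour. Which bonds are gone? C8-C4 breaks, and N5-N1 breaks. What about the bonds that stay? C4-N5 rises to a double bond. N1-N3, drawn double on the left, is the triple bond of dinitrogen on the right.

A reaction energy here is the product side's energy less the reactant side's, taken between the separate, relaxed molecules of the two sides; the class is one in which one molecule becomes two; a single level serves throughout, B3LYP-D3(BJ)/def2-SVP in the gas phase, for geometries and harmonic frequencies too; free energies are for ideal gases at 298.15 K, each species at 1 atm. For this step the calculation gives a reaction energy of -45.4 kcal/mol in electronic energy and of -57.9 kcal/mol in free energy: its correction is -12.5 kcal/mol. The entropy term alone comes to -11.0 kcal/mol: two molecules move and turn freely where one did, and what was vibration is now free motion; beside the entropy term stands -1.5 kcal/mol of zero-point energy and thermal enthalpy. Taking every class together, over 8,144 computed steps in which one molecule becomes two, none larger than 24 non-hydrogen atoms, the middle one of the corrections is -15.1 kcal/mol; four in five stay between -17.1 kcal/mol and -13.3 kcal/mol; for a similar step of a class not counted here: take 15.1 kcal/mol off its electronic reaction energy; margin 2.0 kcal/mol. The margin is too narrow for some kinds of splitting, though, which take off about 18 kcal/mol. In this class by itself 224 steps are counted: a median correction of -12.7 kcal/mol, with four in five from -13.3 kcal/mol to -12.0 kcal/mol; the step told here stands inside that range. The class's rule gives a further step's reaction energy in free energy as its electronic reaction energy less 12.7 kcal/mol, give or take 0.7 kcal/mol, that range's farthest reach from its median; the margins told here describe the correction's spread, not the reaction energy's accuracy. For this step the coarser estimate is -60.5 kcal/mol, the computed value -57.9 kcal/mol: 2.6 kcal/mol away, outside the coarser rule's margin of 2.0 kcal/mol. Worked with the class's median, -45.4 kcal/mol less 12.7 kcal/mol comes to -58.1 kcal/mol, 0.2 kcal/mol from the computed -57.9 kcal/mol, inside the class's margin of 0.7 kcal/mol; here the class's rule comes nearer. On the same geometries the more reliable ωB97M-V/def2-TZVP gives this step an electronic reaction energy of -54.1 kcal/mol.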